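`COC[N:7]=[N+:1]=[N-:8].CN(C)[C:9]#[C:5]C`

Study note, one saddle point at several levels. On the azide, the methoxymethyl group sits on N7, the inner atom N1 carries the formal plus charge, and the end atom N8 carries the formal minus charge. On the alkyne, a dimethylamino group sits on C9 and a methyl group on C5. The step as drawn: `COC[N:7]=[N+:1]=[N-:8].CN(C)[C:9]#[C:5]C>>COC[n:7]1[n:1][n:8][c:5](C)[c:9]1N(C)C`

The step drawn here, read from left to right, is a 1,3-dipolar cycloaddition of an azide to an alkyne.

Two bonds form, N7-C9 and N8-C5. So the methoxymethyl group and the dimethylamino group end up on neighbouring atoms of the new ring, and the methyl group ends up on C5, bonded to N8. The product ring has five atoms as drawn: N7, N1, N8, C5 and C9.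

The saddle point and the minima on both sides were optimised at B3LYP-D3(BJ)/def2-SVP in the gas phase, and every other level below is a single point on those geometries. At that saddle point the reacting atoms form a ring of five atoms. Three things stay open for me. How high is the barrier at each level? What reaction energy does each level give? And how far does each barrier lie from the one at the geometry's own level? I keep the order by the names of the levels, one functional after another.

What follows is electronic energy at B3LYP-D3(BJ)/def2-SVP in the gas phase, with each barrier counted from the complex of the two partners, wherever nothing else is named. In the calculation, the barrier in electronic energy above the complex of the two partners in the gas phase, always with the saddle point and the minima on both sides as optimised at B3LYP-D3(BJ)/def2-SVP, comes to 14.5 kcal/mol at B3LYP-D3(BJ)/def2-SVP, 13.1 kcal/mol at B3LYP/6-31G(d), 12.4 kcal/mol at B3LYP-D3(BJ)/6-31G(d), 17.6 kcal/mol at M06-2X/6-31G(d), 15.8 kcal/mol at PBE0-D3(BJ)/def2-TZVP and 19.2 kcal/mol at ωB97M-V/def2-TZVP.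

Now the reaction energies, in the same order. The step has a -66.1 kcal/mol reaction energy at B3LYP-D3(BJ)/def2-SVP in the gas phase, in electronic energy, between the minima at the two ends of the path. Single points on those same minima give it a -64.9 kcal/mol reaction energy at B3LYP/6-31G(d)//B3LYP-D3(BJ)/def2-SVP in the gas phase, in electronic energy, between the minima at the two ends of the path. Next comes a -67.5 kcal/mol reaction energy at B3LYP-D3(BJ)/6-31G(d)//B3LYP-D3(BJ)/def2-SVP in the gas phase, in electronic energy, between the minima at the two ends of the path. After that stands a -72.9 kcal/mol reaction energy at M06-2X/6-31G(d)//B3LYP-D3(BJ)/def2-SVP in the gas phase, in electronic energy, between the minima at the two ends of the path. The step also carries a -70.8 kcal/mol reaction energy at PBE0-D3(BJ)/def2-TZVP//B3LYP-D3(BJ)/def2-SVP in the gas phase, in electronic energy, between the minima at the two ends of the path. And the closing entry is a -69.9 kcal/mol reaction energy at ωB97M-V/def2-TZVP//B3LYP-D3(BJ)/def2-SVP in the gas phase, in electronic energy, between the minima at the two ends of the path.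

Now the barrier against the geometry's own level, single point by single point. For the first, in electronic energy in the gas phase, the change from B3LYP-D3(BJ)/def2-SVP to B3LYP/6-31G(d)//B3LYP-D3(BJ)/def2-SVP lowers the barrier, counted from the complex of the two partners, by 1.4 kcal/mol. For the second, in electronic energy in the gas phase, the change from B3LYP-D3(BJ)/def2-SVP to B3LYP-D3(BJ)/6-31G(d)//B3LYP-D3(BJ)/def2-SVP lowers the barrier, counted from the complex of the two partners, by 2.1 kcal/mol. For the third, in electronic energy in the gas phase, the change from B3LYP-D3(BJ)/def2-SVP to M06-2X/6-31G(d)//B3LYP-D3(BJ)/def2-SVP raises the barrier, counted from the complex of the two partners, by 3.1 kcal/mol. For the fourth, in electronic energy in the gas phase, the change from B3LYP-D3(BJ)/def2-SVP to PBE0-D3(BJ)/def2-TZVP//B3LYP-D3(BJ)/def2-SVP raises the barrier, counted from the complex of the two partners, by 1.3 kcal/mol. And for the fifth, in electronic energy in the gas phase, the change from B3LYP-D3(BJ)/def2-SVP to ωB97M-V/def2-TZVP//B3LYP-D3(BJ)/def2-SVP raises the barrier, counted from the complex of the two partners, by 4.7 kcal/mol.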